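`C[O:7][C@H:4](O)[CH:5]=[C:8](O)O`

Two bonds carry this step. C8-O7 forms and C4-O7 breaks. I write the reactant with its labels, `C[O:7][C@H:4](O)[CH:5]=[C:8](O)O`, and the product, `C[O:7][C:8](O)(O)/[CH:5]=[CH:4]/O`. The methoxy oxygen O7 sits on C4 at the start. C4 also bears a hydroxyl group and is joined to C5. C5 is double-bonded to C8, and C8 holds two hydroxyl groups. In the product O7 sits on C8.

Now the carbon chain. C8-C5 drops to a single bond. C4-C5 rises to a double bond. So the methoxy group moves from one end of a three-carbon unit to the other end, and the double bond shifts the opposite way.

What does the saddle point look like? The reacting atoms are O7, C4, C5 and C8. At the transition state they form a ring of four atoms. I commit to that shape and move on.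

The saddle point and the minima on both sides were optimised at B3LYP-D3(BJ)/def2-SVP. The other two levels are single points on those same structures. Two questions stay open. How does the barrier differ when the level changes? How high is it at each level?

I need a convention before any energy: what follows is electronic energy at B3LYP-D3(BJ)/def2-SVP in the gas phase wherever nothing else is named, with each barrier counted from the minimum at the reactant end of the path.

I take the shifts one level at a time. The level of the same name but lacking the D3 term comes next in line: in electronic energy in the gas phase, the change from B3LYP-D3(BJ)/def2-SVP to B3LYP/def2-SVP//B3LYP-D3(BJ)/def2-SVP raises the barrier, counted from the minimum at the reactant end of the path, by 1.7 kcal/mol. Then I turn to the remaining level, and there, in electronic energy in the gas phase, the change from B3LYP-D3(BJ)/def2-SVP to M06-2X/def2-TZVP//B3LYP-D3(BJ)/def2-SVP raises the barrier, counted from the minimum at the reactant end of the path, by 9.5 kcal/mol.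

Now the barriers themselves, in the same order of levels: with the saddle point and the minima on both sides kept as optimised at B3LYP-D3(BJ)/def2-SVP, the barrier in electronic energy above the minimum at the reactant end of the path in the gas phase comes to 47.6 kcal/mol at B3LYP-D3(BJ)/def2-SVP, 49.3 kcal/mol at B3LYP/def2-SVP and 57.1 kcal/mol at M06-2X/def2-TZVP.

One thing is left, the balance between the two ends of the path. Reactant and product hold the same count of bonds to oxygen, merely placed on other carbons. At the geometry's own level the calculation finds a reaction energy of 0.5 kcal/mol in electronic energy between the minima at the two ends of the path at B3LYP-D3(BJ)/def2-SVP in the gas phase. The second level in line yields a reaction energy of 0.9 kcal/mol in electronic energy between the minima at the two ends of the path at B3LYP/def2-SVP//B3LYP-D3(BJ)/def2-SVP in the gas phase. For the third level I note a reaction energy of 0.7 kcal/mol in electronic energy between the minima at the two ends of the path at M06-2X/def2-TZVP//B3LYP-D3(BJ)/def2-SVP in the gas phase.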